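Start at the reactant end of the path, where every bond still stands as drawn, and trust nothing that cannot be checked on the drawing: `CCC(=O)[C:3]1=[C:6](C(=O)OC)[C@@H:4]2O[C@H:8]1[CH:2]=[CH:9]2>>CCC(=O)[c:3]1[c:6](C(=O)OC)[cH:4]o[cH:8]1.[CH:9]#[CH:2]`. Go through the left side atom by atom. C3 and C6 share a double bond, C3 carries the propanoyl group and C6 carries the methyl ester. C6 is joined to the bridgehead C4, and C3 is joined to the bridgehead C8. A single oxygen links C4 and C8. The other link between these bridgeheads runs through C9 and C2, which share a double bond of their own. Count the rings: C4, C6, C3, C8, C2 and C9 make a six-membered ring, while C4, C6, C3, C8 and the oxygen make a five-membered ring.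

Now the right side. The five-membered ring is still there, with the same oxygen and the same two groups on C3 and C6, and C9 and C2 have left it as a separate molecule joined by a triple bond. Comparing the two sides, C4-C9 and C8-C2 break, and no new bond between separate atoms appears in the drawing. The step drawn here, read from left to right, is a retro-Diels-Alder loss of an alkyne from a 7-oxanorbornadiene to a furan.

C4-C9 and C8-C2 are the two bonds to watch. The bond orders are of Wiberg's kind, in the IAO basis. The level is B3LYP-D3(BJ)/def2-SVP in the gas phase and the energies are given in electronic energy, unless something else is named; a barrier is counted from the minimum at the reactant end of the path.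

Keep an eye on the bridgeheads C4 and C8. How long are C4-C9 and C8-C2 on the way up? At 22% of the stretch of the path in which the bonds change the electronic energy at B3LYP-D3(BJ)/def2-SVP in the gas phase is 22.0 kcal/mol above the minimum at the reactant end of the path, with C4-C9 at 1.87 Å (bond order 0.75), C8-C2 at 1.82 Å (0.77).

Where in that stretch is the transition state? The transition state lies at 52% of the stretch of the path in which the bonds change, and judged by how far the bond changes have come, the transition state is late. How high does it stand? The calculation gives a 37.0 kcal/mol barrier in electronic energy above the minimum at the reactant end of the path at B3LYP-D3(BJ)/def2-SVP in the gas phase. Beside that figure stands a 41.3 kcal/mol barrier in electronic energy above the minimum at the reactant end of the path at ωB97M-V/def2-TZVP//B3LYP-D3(BJ)/def2-SVP in the gas phase.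

A sceptic looks at the two bonds separately. Does C4-C9 give way while C8-C2 holds, or the reverse? Along the path C4-C9 and C8-C2 change together. Along the path the bonds change in one stage. And at the saddle point itself, does either bond stand further on? At the transition state, C4-C9 and C8-C2 are about equally far along. Bond by bond, where does the change reach its middle? C4-C9 is half changed at 44% of the stretch of the path in which the bonds change, and C8-C2 is half changed at 45% of that stretch.

Go past the barrier and test the same two contacts again. What is left between C4 and C9, and between C8 and C2? At 95% of the stretch of the path in which the bonds change the electronic energy at B3LYP-D3(BJ)/def2-SVP in the gas phase is 22.5 kcal/mol above the minimum at the reactant end of the path, with C4-C9 at 2.59 Å (bond order 0.06), C8-C2 at 2.56 Å (0.06). At 95% of that stretch the path is not yet at its end: the energy there lies 11.8 kcal/mol above the minimum at the product end of the path. The step carries a reaction energy of 10.7 kcal/mol in electronic energy between the minima at the two ends of the path at B3LYP-D3(BJ)/def2-SVP in the gas phase.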